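Let us start with what is on the board. The first molecule is `C[CH:7]=[C:9]=O`, a ketene: C7 carries a methyl group and one hydrogen, and it is double bonded to C9, which in turn is double bonded to the ketene oxygen. The second is `N#Cc1cccc([CH:5]=[O:8])c1`, an aldehyde: C5 carries one hydrogen and is double bonded to O8, and its third neighbour is a benzene ring with a cyano group in the meta position. So the methyl group sits directly on one reacting carbon, and the aryl group sits directly on another.

Now we mark what has to change. Two bonds form, C7-C5 and C9-O8. C7-C9 drops to a single bond, and C5-O8 drops to a single bond. The product is a four-membered lactone.

The fork lies in the products. Both paths change the same bonds, and they go by the names cis lactone, `C[C@H:7]1[C:9](=O)[O:8][C@H:5]1c1cccc(C#N)c1`, and trans lactone, `C[C@@H:7]1[C:9](=O)[O:8][C@H:5]1c1cccc(C#N)c1`. As drawn, the two differ in the configuration at C7, the carbon that bears the methyl group, and C5 is drawn alike in both.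

What would one expect from these structures alone? The forecaster pictured the aldehyde coming in with its aryl group held over the ketene carbonyl. The forecaster reasoned that this contact between the aryl ring and the cumulated bonds would give a stabilizing interaction. That arrangement would put the methyl and aryl groups on the same face of the ring, to give the cis lactone. The forecaster thought that the trans arrangement would forgo the contact. The methyl group was thought to be small enough to cost little at the transition state. The forecaster expected that the cis lactone path would have the lower barrier.

What follows is electronic energy at ωB97M-V/def2-TZVP on geometries from B3LYP-D3(BJ)/def2-SVP in the gas phase wherever nothing else is named, with each barrier counted from the separated molecules. On the two barriers themselves, the blind forecast that the cis lactone path would have the lower barrier does not hold: the barrier in electronic energy above the separated molecules at ωB97M-V/def2-TZVP//B3LYP-D3(BJ)/def2-SVP in the gas phase on the cis lactone path, 24.0 kcal/mol, and that on the trans lactone path, 23.0 kcal/mol, are about the same. Set the two paths side by side and the barrier in electronic energy above the separated molecules at ωB97M-V/def2-TZVP//B3LYP-D3(BJ)/def2-SVP in the gas phase of the trans lactone path and that of the cis lactone path lie 1.0 kcal/mol apart, which counts as about the same. The trans lactone path and the cis lactone path lie too close to name a winner.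

We turn to the products of the two paths. The reaction energy in electronic energy between the separate, relaxed molecules of the two sides at ωB97M-V/def2-TZVP//B3LYP-D3(BJ)/def2-SVP in the gas phase on the cis lactone path, -32.3 kcal/mol, and that on the trans lactone path, -32.1 kcal/mol, are about the same.

Now we go back to the transition state of each path and look at the two forming bonds, C7-C5 and C9-O8. By bond order is meant the Wiberg bond order in the IAO basis, at B3LYP-D3(BJ)/def2-SVP. The two paths are about the same in the mean share of their change in bond order that the two forming bonds have made and the share of its change in bond order that C7-C5 has made, all at the transition state. Our attention goes to C9-O8 on each path, and to the balance between the pair of forming bonds.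

We put the two forming bonds of each path next to each other on the board. At the transition state of the cis lactone path, C9-O8 is further along than C7-C5, and at the transition state of the trans lactone path, C9-O8 is further along than C7-C5. How far along is C9-O8 on each path? The share of its change in bond order that C9-O8 has made at the transition state of the trans lactone path, 55%, is larger than that at the transition state of the cis lactone path, 48%. And how even is the pair of forming bonds? The synchronicity at the transition state of the trans lactone path, 0.64, is smaller than that at the transition state of the cis lactone path, 0.70.

A final pair of barriers goes on the board: the barrier in electronic energy above the separated molecules at B3LYP-D3(BJ)/def2-SVP in the gas phase on the cis lactone path, 18.4 kcal/mol, is higher than that on the trans lactone path, 16.4 kcal/mol.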